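A: How high is the barrier for this nickel step?

B: Turn to the drawing first: `[Ni:5]([CH2:6][CH2:1]c1cnc(nc1N([C@@H]1CCC[C@H]1C)NC(=O)OC(C)(C)C)C#N)(<-[P:4](C(C)(C)C)(C(C)(C)C)C)[Cl:2]>>[NiH:5]<-1([Cl:2])(<-[P:4](C)(C(C)(C)C)C(C)(C)C)<-[CH:1](=[CH2:6]1)c1c(N(NC(OC(C)(C)C)=O)[C@H]2[C@H](C)CCC2)nc(nc1)C#N`. In kind, the step is a beta-hydride elimination at nickel. Ni5 holds the alkyl chain through C6, and C1, bonded to C6, bears H1 and a pyrimidine ring with a cyano group. A neighbouring ring carbon carries a hydrazine unit, with a methylcyclopentyl group on one nitrogen and a tert-butyl carbamate on the other. In the drawing Ni5-H1 forms while C1-H1 breaks; C1 joins Ni5 as part of the bound alkene.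

A: What else sits on the metal?

B: The ligands on Ni5 at the start include di-tert-butylmethylphosphine and chloride. At the start H1 and C1 are held by Ni5 in an agostic contact, which the drawing leaves out. The complex was taken as a singlet throughout. A neural network potential named OrbMol v2 yielded geometries and energies.

A: Did anyone call the step blind?

B: The forecaster was given the structures, the type of step, the method and a remark on the start, but no number. The forecaster reasoned that the start already stood well along the path, with little reorganisation needed as H1 slid from C1 onto Ni5 and no large penalty for opening a site. A first-row nickel centre with few ligands seemed ready for this step, which pointed to a low barrier. It judged that the phosphine, with its two tert-butyl groups, kept the metal low-coordinate and favoured a compact arrangement. It reasoned that the electron-poor ring on C1 weakened C1-H1 and made the new alkene a good acceptor of electrons from the metal, and it expected both effects to lower the climb. Against that, the forecaster weighed the large group beside the ring's attachment point, which crowded the side-on alkene near the phosphine, and the comfort of the agostic start, and it placed the end slightly above the start. It pictured a somewhat late saddle point, with the new metal-hydrogen bond already near a true hydride length.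

A: On to the calculation, then.

B: OrbMol v2 was fitted to ωB97M-V/def2-TZVPD; a small network taught at that level on similar steps corrected its electronic energies.

A: And the barrier I asked about?

B: Counting starts at the starting minimum, in gas-phase electronic energy, unless noted. The path takes a climb of 3.0 kcal/mol in electronic energy to the saddle point. The path was traced from a single starting conformer. On the barrier in electronic energy the forecaster gave 4.5 kcal/mol, which is 1.5 kcal/mol too high.

A: And in free energy?

B: That gives 2.4 kcal/mol as the free energy of activation at 298 K and one atmosphere (Grimme's treatment of low modes). Thermal terms stem from the uncorrected potential. The electronic energies contain no zero-point energy, and a hydrogen moves in this step.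

A: Where does the step end up?

B: Counted from the start, the final form is 1.1 kcal/mol lower in electronic energy. For end minus start in electronic energy the forecast was 2.5 kcal/mol, 3.6 kcal/mol too high. In free energy at 298 K the end lies at -1.8 kcal/mol against the start.

A: How far does the hydrogen travel?

B: Ni5-H1 is 1.62 Å at the outset, 1.44 Å at the top and 1.44 Å at the finish. On Ni5-H1 at the saddle point the forecaster offered 1.49 Å, which is 0.05 Å too long. C1-H1 is 1.22 Å at the outset. No length is given for C1-H1 at the saddle point, where the method is less sure.

A: What of the carbons and the other ligands?

B: Ni5-C1 is 2.12 Å at the outset. At the outset Ni5-C6 is 1.88 Å, at the top 2.01 Å. C6-C1 goes from 1.47 Å at the outset to 1.39 Å at the top and to 1.35 Å at the finish. At the top Ni5-P4 is 2.20 Å; it is 2.28 Å at the outset and 2.15 Å at the finish. Ni5-Cl2 is 2.17 Å at the outset, 2.21 Å at the top and 2.23 Å at the finish. At the start C6 stands across Ni5 from P4, at the end the former H1 from Cl2, and no rearranged form was computed. The remaining steps of the cycle were left out.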